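On the left of `C[Si](C)(C)O[C:6]1=[C:4](C)[CH2:3]C[CH2:1]1>>C[Si](C)(C)O[C:6]1=[CH:1]C[CH:3]=[C:4]1C.[H][H]`, the trimethylsilyloxy group stands on C6 and a methyl group on C4, the two carbons of the ring double bond. Next to C6 lies C1, next to C4 lies C3, and each of these two ring carbons carries two hydrogens. One ring methylene links C3 and C1 and keeps its hydrogens as drawn.

The step drawn here, read from left to right, is a loss of dihydrogen from a five-membered ring (a 1,4-elimination across the ring).

Reading across the drawing, H1-C1 breaks, C3-H3 breaks, and H1-H3 forms. In the ring, C1-C6 rises to a double bond, C4-C3 rises to a double bond, and C6-C4 drops to a single bond. A chemist looking at this wants two plain answers. How high is the saddle point for this loss of two hydrogens? And how far does that figure differ from one level of theory to another?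

The saddle point and the minima on both sides were optimised at one level, and every other level is a single point on those structures. The level is B3LYP-D3(BJ)/def2-SVP in the gas phase, the energies are given in electronic energy and a barrier is counted from the reactant at its lowest located minimum, unless something else is named. The calculation gives a barrier that comes to 61.2 kcal/mol in electronic energy above the reactant at its lowest located minimum at B3LYP-D3(BJ)/def2-SVP in the gas phase. For the step as a whole, the two sides are separated by a reaction energy of 31.7 kcal/mol in electronic energy between the separate, relaxed molecules of the two sides at B3LYP-D3(BJ)/def2-SVP in the gas phase.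

Now the other levels, one at a time, starting with the one on the same basis set. Here the saddle point stands at a barrier that comes to 63.2 kcal/mol in electronic energy above the reactant at its lowest located minimum at B3LYP/def2-SVP//B3LYP-D3(BJ)/def2-SVP in the gas phase. The two sides of the step are separated by a reaction energy of 30.0 kcal/mol in electronic energy between the separate, relaxed molecules of the two sides at B3LYP/def2-SVP//B3LYP-D3(BJ)/def2-SVP in the gas phase. With B3LYP-D3(BJ)/def2-SVP as the reference, B3LYP/def2-SVP//B3LYP-D3(BJ)/def2-SVP gives a barrier, counted from the reactant at its lowest located minimum, that is 2.0 kcal/mol higher, in electronic energy in the gas phase.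

The next level brings a different basis set. Its single points put the saddle point at a barrier that comes to 64.0 kcal/mol in electronic energy above the reactant at its lowest located minimum at B3LYP-D3(BJ)/6-31G(d)//B3LYP-D3(BJ)/def2-SVP in the gas phase. Between the two sides lies a reaction energy of 32.5 kcal/mol in electronic energy between the separate, relaxed molecules of the two sides at B3LYP-D3(BJ)/6-31G(d)//B3LYP-D3(BJ)/def2-SVP in the gas phase. With B3LYP-D3(BJ)/def2-SVP as the reference, B3LYP-D3(BJ)/6-31G(d)//B3LYP-D3(BJ)/def2-SVP gives a barrier, counted from the reactant at its lowest located minimum, that is 2.8 kcal/mol higher, in electronic energy in the gas phase.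

The last level returns to the first basis set with a different density functional. The saddle point now stands at a barrier that comes to 66.8 kcal/mol in electronic energy above the reactant at its lowest located minimum at ωB97X-D/def2-SVP//B3LYP-D3(BJ)/def2-SVP in the gas phase. The two sides are separated by a reaction energy of 35.3 kcal/mol in electronic energy between the separate, relaxed molecules of the two sides at ωB97X-D/def2-SVP//B3LYP-D3(BJ)/def2-SVP in the gas phase. With B3LYP-D3(BJ)/def2-SVP as the reference, ωB97X-D/def2-SVP//B3LYP-D3(BJ)/def2-SVP gives a barrier, counted from the reactant at its lowest located minimum, that is 5.6 kcal/mol higher, in electronic energy in the gas phase.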